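How high is the barrier for `C[C:7]1=[C:1](C2CCC2)[CH2:8]S[CH2:3]1>>C[c:7]1[c:1](C2CCC2)[cH:8]s[cH:3]1.[H][H]`, and what does its transition state look like?

Let us go through it slowly, the way a forecaster would with only the drawing in hand. On seeing the structures, the forecaster thought of the cost: H8-C8 and C3-H3 would have to break in one event while H8-H3 was only partly made. Both of the broken bonds were judged to be strong ones.

Now look at what is drawn. The ring of the reactant has five members, one of them sulfur. Sulfur is bonded to C3 and to C8, C1 and C7 share the double bond, the cyclobutyl group stands on C1 and the methyl group on C7. H3 is one of the two hydrogens on C3, and H8 is one of the two on C8. Those two atoms leave as a pair, and the other two hydrogens stay on the ring. As drawn, from left to right, this step is a loss of dihydrogen from a five-membered ring (a 1,4-elimination across the ring).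

The forecaster reasoned that the long bonds to sulfur would hold C3 and C8 farther apart than in an all-carbon ring. It expected the two hydrogens to have to reach toward each other, and that this reach would push the barrier up somewhat. It judged that the methyl and cyclobutyl groups would matter little to the barrier, since they would stay clear of the reacting hydrogens. The forecaster inferred a figure for the barrier from these costs.

It then turned to the top of the climb. The forecaster pictured H8-C8 and C3-H3 stretched past their normal length and still unbroken. It expected H8-H3 to be contracted already, though somewhat longer than in free dihydrogen. It reasoned that bond breaking and bond making would be about equally advanced. The ring should be partway toward planarity, and that should make the transition state central.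

Now to the calculation, and the energies come first. The level is ωB97M-V/def2-TZVP//B3LYP-D3(BJ)/def2-SVP in the gas phase, the energies are given in electronic energy and a barrier is counted from the reactant at its lowest located minimum, unless something else is named. The balance between the two sides of the equation stands at a 15.7 kcal/mol reaction energy in electronic energy between the separate, relaxed molecules of the two sides at ωB97M-V/def2-TZVP//B3LYP-D3(BJ)/def2-SVP in the gas phase. The step itself has a barrier that comes to 63.4 kcal/mol in electronic energy above the reactant at its lowest located minimum at ωB97M-V/def2-TZVP//B3LYP-D3(BJ)/def2-SVP in the gas phase. The blind forecast of 52.0 kcal/mol for the barrier in electronic energy above the reactant at its lowest located minimum at ωB97M-V/def2-TZVP//B3LYP-D3(BJ)/def2-SVP in the gas phase was 11.4 kcal/mol too low.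

Next comes the geometry, bond by bond. On the C8 side of the sulfur, the optimised structures have an H8-C8 distance of 1.10 Å at the reactant end of the path and an H8-C8 distance of 1.54 Å at the transition state. The forecast of 1.45 Å for H8-C8 was 0.09 Å too short, which counts as a hit. On the other side of the sulfur, the calculation has a C3-H3 distance of 1.10 Å at the reactant end of the path and a C3-H3 distance of 1.54 Å at the transition state. Between the two leaving hydrogens, the product has an H8-H3 distance of 0.76 Å at the product end of the path, and the saddle point has an H8-H3 distance of 1.03 Å at the transition state. The forecast of 1.05 Å for H8-H3 was 0.02 Å too long, which counts as a hit.

Lengths are one measure, and the electrons give another. By bond order is meant the Wiberg bond order in the IAO basis, by charge the IAO charge, at B3LYP-D3(BJ)/def2-SVP. H8 carries a charge of 0.13 e on H8 at the reactant end of the path, then a charge of 0.00 e on H8 at the transition state. H3 carries a charge of 0.14 e on H3 at the reactant end of the path, then a charge of 0.00 e on H3 at the transition state. Inside the ring, the saddle point shows a bond order of 1.25 for C8-C1 and a bond order of 1.25 for C7-C3, beside a bond order of 1.54 for C1-C7. Along the path C3-H3 and H8-C8 change together, and the path has a single stage.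

That leaves the question of where on the path the saddle point stands. H8-H3 stands at 45% of its change in bond order at the transition state. H8-C8 stands at 52% of its change in bond order, and C3-H3 stands at 53% of its change in bond order. On average the three forming and breaking bonds stand at 50% of their change in bond order. The blind forecast that the transition state would be central holds: the transition state is central.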